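`[BH3-:9][NH3+:8].C[C:1](CC1CCC1)=[O:4]>>[BH2:9][NH2:8].C[C@@H:1](CC1CCC1)[OH:4]`

`[BH3-:9][NH3+:8].C[C:1](CC1OCCO1)=[O:4]>>[BH2:9][NH2:8].C[C@@H:1](CC1OCCO1)[OH:4]`

One class holds both reactions shown: taken from left to right as drawn, either one is a transfer of two hydrogens from an amine borane to a carbonyl group.

Both members have one amine borane on the left-hand side, with a negative formal charge on B9 and a positive one on N8, beside a ketone whose carbonyl carbon C1 is double-bonded to O4 and bears a methyl group and a methylene group. The right-hand side of both holds an uncharged boron-nitrogen compound, with two hydrogens on each of B9 and N8, beside a secondary alcohol with its hydroxyl group on C1. The right-hand side has two bonds that the left-hand side lacks, H8-O4 and H9-C1. Two bonds of the left-hand side are gone, H8-N8 and B9-H9, and C1-O4 drops to a single bond. The one changed group is the ring on the methylene: in the cyclobutyl member a four-membered ring of carbon atoms, in the 1,3-dioxolan-2-yl member a five-membered ring with two oxygens, joined through the carbon that stands between them. The group sits further off from the atoms whose bonds change, with the methylene between it and C1, on the left-hand side and the right-hand side alike.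

For both members the reaction energy is taken between the separate, relaxed molecules of the two sides, right-hand side less left-hand side; structures are not part of the comparison: reactants and products are those optimised at B3LYP-D3(BJ)/def2-SVP for both levels; two reaction energies within 1.0 kcal/mol of each other are too close to call; otherwise the more negative one is named as the lower; the reaction energies compared are electronic ones, for the gas phase. Taken at B3LYP/def2-SVP, the reaction energy is -17.1 kcal/mol in the cyclobutyl member's case and -20.5 kcal/mol in the 1,3-dioxolan-2-yl member's: a difference of 3.4 kcal/mol, and the 1,3-dioxolan-2-yl member lies lower. The reaction energies at B3LYP-D3(BJ)/def2-SVP are -17.6 kcal/mol (the cyclobutyl member) and -21.0 kcal/mol (the 1,3-dioxolan-2-yl member): a difference of 3.4 kcal/mol, and the 1,3-dioxolan-2-yl member lies lower. The difference, the 1,3-dioxolan-2-yl member's reaction energy less the cyclobutyl member's, is what a formal exchange would cost or give: the 1,3-dioxolan-2-yl member's reaction forwards together with the cyclobutyl member's backwards. Putting B3LYP-D3(BJ)/def2-SVP in place of B3LYP/def2-SVP shifts the cyclobutyl member's reaction energy by -0.5 kcal/mol and the 1,3-dioxolan-2-yl member's by -0.5 kcal/mol: the difference stays at -3.4 kcal/mol, the same to the tenth. In this class, where 271 pairs of 249 reactions are counted, the median sizes are 0.5 kcal/mol for the shift of a reaction energy and 0.3 kcal/mol for the change of a difference; in eight pairs out of ten the change stays at 0.6 kcal/mol or less; of 202 pairs with a lower member at B3LYP/def2-SVP, that member is still the lower at B3LYP-D3(BJ)/def2-SVP in 187, the other one in none, and the call is too close in 15; that count includes this pair. If the pair is a new one of this class, the difference at B3LYP/def2-SVP is kept as the estimate at B3LYP-D3(BJ)/def2-SVP, with 0.6 kcal/mol either way covering eight cases out of ten; of the 202 ranked pairs the ranking survives in 187; the 0.3 kcal/mol of a difference compares with 0.5 kcal/mol for a reaction energy on its own: larger, though not double; the counts compare one setting with the other and give no verdict on either level. In this pair the difference is the same to the tenth at both settings, within the rule's 0.6 kcal/mol; the ranking is the same both times: the 1,3-dioxolan-2-yl member lies lower at B3LYP/def2-SVP and at B3LYP-D3(BJ)/def2-SVP.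

How often such an estimate holds was counted on some computed cases of the class; for further cases it may hold less often.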